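The reactant `[CH3:9][C:3]1=[C:1]([CH-:2][N+:7]#[C:8]C2CC2)CCC1` is built on a five-membered carbocycle that holds the double bond C3-C1. C3 bears a methyl group with carbon C9, and H9 is one of its hydrogens. C1 bears C2, a carbon drawn with one hydrogen and a formal negative charge. C2 is joined to N7, which carries the formal positive charge and stands in a triple bond to C8. C8 bears a cyclopropyl group. The methyl group and the side chain through C2 sit on the two neighbouring carbons of the ring double bond.

The change is drawn as `C1C[C:3]([CH3:9])=[C:1]([CH-:2][N+:7]#[C:8]C2CC2)C1>>C1C[C:3](=[CH2:9])/[C:1](=[CH:2]\[N:7]=[CH:8]\C2CC2)C1`. The step drawn here, read from left to right, is a [1,6] shift of hydrogen from a methyl group, cis to the dipole on the far carbon of the vinyl group, to the nitrile carbon of a C-vinyl nitrile ylide, giving a 2-azatriene. The chain C9, C3, C1, C2, N7, C8 counts six atoms, and H9 stands on one end of it in the reactant and on the other end in the drawn product. One bond forms, H9-C8, and one breaks, H9-C9. In the same step, C9-C3 rises to a double bond, which gives a methylene end on the ring; C1-C2 rises to a double bond; and C3-C1 drops to a single bond. The formal charges on C2 and N7 are gone in the drawn product, N7 is joined to C8 by a double bond, and C8 carries the former H9 beside the cyclopropyl group. The five-membered ring and the cyclopropyl group stand on both sides of the arrow.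

By bond order is meant the Wiberg bond order in the IAO basis, by charge the IAO charge. Unless something else is named, an energy here is an electronic energy at B3LYP-D3(BJ)/def2-SVP in the gas phase and a barrier is counted from the minimum at the reactant end of the path. The atoms to look at in the calculation are H9, C9 and C8: 6% into the stretch of the path in which the bonds change, the electronic energy at B3LYP-D3(BJ)/def2-SVP in the gas phase stands at 5.1 kcal/mol above the minimum at the reactant end of the path; H9-C8 is 2.09 Å long (bond order 0.05), H9-C9 is 1.11 Å long (0.90). Where do H9-C8 and H9-C9 stand at the next point of the path? 49% into that stretch the energy stands at 9.9 kcal/mol; H9-C8 is 1.68 Å long (bond order 0.16), H9-C9 is 1.15 Å long (0.77). The point at 49% of that stretch is not the path's end: its energy stands 32.1 kcal/mol above the minimum at the product end of the path. The step has a reaction energy of -22.2 kcal/mol at B3LYP-D3(BJ)/def2-SVP in the gas phase, in electronic energy, between the minima at the two ends of the path.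

Where does the transition state lie? The transition state lies at 64% of the stretch of the path in which the bonds change. Judged by how far the bond changes have come at the transition state, 46% on average (under 40% early, over 60% late), the transition state is central; the per cent of the stretch says where it lies on the way, which is another measure. The path runs in one stage. How high is the barrier? The calculation gives a 12.9 kcal/mol barrier at B3LYP-D3(BJ)/def2-SVP in the gas phase, in electronic energy, above the minimum at the reactant end of the path. Beside it stands a 15.7 kcal/mol barrier at ωB97M-V/def2-TZVP//B3LYP-D3(BJ)/def2-SVP in the gas phase, in electronic energy, above the minimum at the reactant end of the path.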